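Which bonds change in this step, and what sits at the atoms that react?

Start with the drawing: `CCC[CH2:8][OH:4].Fc1cccc([N:6]=[CH2:1])c1>>CCC[CH:8]=[O:4].Fc1cccc([NH:6][CH3:1])c1`. As drawn, from left to right, this step is an uncatalysed transfer of two hydrogens from an alcohol to an imine.

On the left, the alcohol `CCC[CH2:8][OH:4]` is butanol. Its carbon C8 carries a propyl chain, the hydroxyl oxygen O4, the hydrogen H8 and a second hydrogen, and O4 carries H4. The imine `[CH2:1]=[N:6]c1cccc(F)c1` has N6 double-bonded to the methylene end C1 and single-bonded to a benzene ring, and that ring bears a fluorine meta to N6.

On the right stand two new molecules. The first, `CCC[CH:8]=[O:4]`, is butanal, with C8 as its aldehyde carbon. The second, `[CH3:1][NH:6]c1cccc(F)c1`, is an aniline in which N6 bears the former H4, the ring and a methyl group; that methyl group is built on C1, with the former H8 among its three hydrogens.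

Two bonds are new on the product side: H8-C1 and H4-N6. Two bonds are gone: H8-C8 and O4-H4. H8 passes from C8 to C1, and H4 passes from O4 to N6. C8-O4 rises to a double bond, and C1-N6 drops to a single bond.

Reaction energies are differences between the separate, relaxed molecules of the two sides; the geometries come from B3LYP-D3(BJ)/def2-SVP and stay the same at both levels; the comparison is of electronic energies in the gas phase. This step's reaction energy is -12.4 kcal/mol at M06-2X/def2-TZVP and -13.3 kcal/mol at ωB97M-V/def2-TZVP: the reaction energy shifts by -0.9 kcal/mol. In this class, with 188 steps counted, the shift has its median at -1.2 kcal/mol; -1.6 kcal/mol to -0.9 kcal/mol holds eight of ten; this step is not among those counted; it lies at the upper end of that span. For a further step of this class, the reaction energy at ωB97M-V/def2-TZVP is estimated as the one at M06-2X/def2-TZVP less 1.2 kcal/mol, give or take 0.4 kcal/mol, as far as that span reaches from the median; such a margin covers the move from one level to the other and says nothing of the error left at the second. Worked on this step, -12.4 kcal/mol less 1.2 kcal/mol makes -13.6 kcal/mol; at ωB97M-V/def2-TZVP the calculation gives -13.3 kcal/mol, 0.3 kcal/mol away, inside the margin; without the median shift the two values lie 0.9 kcal/mol apart.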